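The forecaster could see the drawn structures and the bonds that change, and it could read no energy, no length and no bond order off them. The step as drawn is `C[C:6](F)=[CH2:5].O=[N+]([O-])c1cccc([C:7](=[O:3])[O:1][OH:9])c1>>C[C@:6]1(F)[CH2:5][O:9]1.O=[N+]([O-])c1cccc([C:7]([OH:3])=[O:1])c1`. The step drawn here, read from left to right, is an epoxidation of an alkene by a peracid (the Prilezhaev reaction). Partner A is `[CH2:5]=[C:6](C)F`, which bears C5 and C6, and partner B is `[O:3]=[C:7]([O:1][OH:9])c1cccc([N+](=O)[O-])c1`, which bears O1, O3, H9, C7 and O9.

What do the drawings settle? In partner A, C5 is a bare methylene end, and C6 carries a methyl group and a fluorine. In partner B, O9 bears H9 and is joined to O1, O1 is joined to C7, and O3 is the carbonyl oxygen on C7. A nitro group stands meta to that carbon on the ring. Across the step, C5-O9, C6-O9 and H9-O3 form, while O9-H9 and O9-O1 break. The drawings leave three questions open: how high the barrier stands, how long the two new contacts to O9 are at the transition state, and where on the path that state lies.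

The forecaster reasoned that the meta nitro group would make the transferred oxygen more electrophilic and would weaken the peroxide bond. It thought that this would bring the barrier down. The forecaster thought that fluorine would withdraw density and slow the attack overall, and that its lone pairs would feed the positive charge developing at C6. The forecaster judged that this alkene would be a somewhat poorer nucleophile than a simple one, and that the barrier would stand slightly above the simple case. Positive charge was expected to gather on C6, and O9 should therefore sit closer to C5 and clearly farther from C6. The forecaster concluded that the transition state should be central, with the forming bonds and the peroxide bond each about midway through their change.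

Each of these claims now needs a number, and the contact to the methylene end is the place to start. How long is it at the saddle point? The optimised structure has a C5-O9 distance of 2.02 Å at the transition state. The forecast of 1.95 Å for C5-O9 came out 0.07 Å too short, which counts as a hit. And at the carbon bearing the fluorine? Here the calculation has a C6-O9 distance of 2.16 Å. The forecast of 2.35 Å for C6-O9 came out 0.19 Å too long.

Two contacts say little about the whole event, so the peroxide link and the hydrogen have to be examined as well. The link runs from an O9-O1 distance of 1.43 Å at the reactant end of the path to an O9-O1 distance of 1.84 Å at the transition state. On the hydrogen, the saddle point shows an O9-H9 distance of 1.01 Å and an H9-O3 distance of 1.64 Å.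

Lengths alone cannot compare a carbon-oxygen contact with a peroxide link, and a common measure is needed. For that purpose, bond orders are Wiberg bond orders in the IAO basis and charges are IAO charges, at B3LYP-D3(BJ)/def2-SVP. In these terms, the bond order of C5-O9 at the transition state, 0.35, is larger than that of C6-O9, 0.22, and the bond order of O9-H9 at the transition state, 0.71, is larger than that of O9-O1, 0.51. Around the reacting atoms the saddle point carries an O1-C7 bond order of 1.31 at the transition state, a C5-C6 bond order of 1.47 and a C7-O3 bond order of 1.56. What happens to the charge on O1, the oxygen that parts from O9? The calculation has O1 with a charge of -0.16 e at the reactant end of the path and O1 with a charge of -0.35 e at the transition state.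

How far has each changing bond come? O9-O1 has made 48% of its change in bond order, and C5-O9 has made 39% of its change in bond order. C6-O9 has made 24% of its change in bond order, H9-O3 has made 11% of its change in bond order, and O9-H9 has made 10% of its change in bond order. On average the several forming and breaking bonds stand at 26% of their change in bond order. The blind forecast that the transition state would be central does not hold: the saddle point is early.

How many stages does the path take? The path has a single stage.

Energies need a stated footing before any of them is quoted: here the level is M06-2X/def2-TZVP//B3LYP-D3(BJ)/def2-SVP in the gas phase, energies are told in electronic energy and a barrier is measured from the complex of the two partners, save where something else is named. What lies at the two ends of the path? The calculation closes it with a -61.5 kcal/mol reaction energy at M06-2X/def2-TZVP//B3LYP-D3(BJ)/def2-SVP in the gas phase, in electronic energy, between the minima at the two ends of the path. Which pair of frontier orbitals stands closer? The gap from the HOMO of partner B to the LUMO of partner A at B3LYP-D3(BJ)/def2-SVP, 8.4 eV, is larger than the gap from the HOMO of partner A to the LUMO of partner B at B3LYP-D3(BJ)/def2-SVP, 4.0 eV. And which partner pays for reaching the saddle point? The 1.5 kcal/mol of electronic energy to distort partner A, the 27.4 kcal/mol of electronic energy to distort partner B and the electronic interaction energy of -18.5 kcal/mol between them add up to the barrier of 10.4 kcal/mol in electronic energy above the separated molecules at B3LYP-D3(BJ)/def2-SVP in the gas phase. The same structures also give a barrier of 17.9 kcal/mol at B3LYP-D3(BJ)/def2-SVP in the gas phase, in electronic energy, above the complex of the two partners. One caution: in a basis of this size each partner borrows the other's basis functions once the two are close, which lowers the complex and the transition state by a few kcal/mol against the separated molecules (basis-set superposition).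

Does the surrounding medium matter? Going from the gas phase to a conductor-like polarizable continuum model of acetonitrile at B3LYP-D3(BJ)/def2-SVP, in electronic energy, lowers the barrier, counted from the separated molecules, by 2.1 kcal/mol. Going from the gas phase to the SMD (solvation model based on density) continuum model of toluene at B3LYP-D3(BJ)/def2-SVP, in electronic energy, moves the barrier, counted from the separated molecules, by 0.6 kcal/mol: the two values count as about the same.

That leaves the height of the barrier itself, and the functional and basis have to be named along with it. A first reading is a barrier of 16.4 kcal/mol at B3LYP-D3(BJ)/def2-TZVP//B3LYP-D3(BJ)/def2-SVP in the gas phase, in electronic energy, above the complex of the two partners. A second is a barrier of 19.1 kcal/mol at PBE0-D3(BJ)/def2-TZVP//B3LYP-D3(BJ)/def2-SVP in the gas phase, in electronic energy, above the complex of the two partners. The third is a barrier of 30.1 kcal/mol at M06-2X/def2-TZVP//B3LYP-D3(BJ)/def2-SVP in the gas phase, in electronic energy, above the complex of the two partners. The blind forecast of 17.0 kcal/mol for the barrier in electronic energy above the complex of the two partners at M06-2X/def2-TZVP//B3LYP-D3(BJ)/def2-SVP in the gas phase came out 13.1 kcal/mol too low. M06-2X/def2-TZVP puts the barriers of this class too high, and here B3LYP-D3(BJ)/def2-SVP happens to be the better guide: in the gas phase it gives this step an electronic barrier of 17.9 kcal/mol above the complex of the two partners.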